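Consider the groups as they stand around the reacting atoms in the difluoromethyl member, `CO/[C:8](=[N:3]\C)[N-:6][N+:1]#[C:9]C(F)F>>CO[c:8]1[n:3](C)[c:9](C(F)F)[n:1][n:6]1`. C8 bears a methoxy group, N3 bears a methyl group, and C9 bears the difluoromethyl group. N6 and N1 link C8 to C9 and carry no group of their own, with a negative formal charge on N6 and a positive one on N1. In the open chain, C9-N1 is drawn as a triple bond, N6-C8 as a single bond and C8-N3 as a double bond. The methoxy group on C8, the methyl group on N3 and the chain of atoms from C8 through N6 and N1 to C9 recur unchanged in all five members. The one position that varies is the group on C9.

The change as drawn is a closure within one molecule: C9-N3 forms, and no bond is drawn as breaking. In the open chain, C9 is bonded to two atoms, N1 and one atom of its group; in the product it is bonded to three, with N3 as the new neighbour. N3 likewise goes from two bonded atoms, C8 and its methyl carbon, to three. The product in every member, as drawn, is a five-membered ring of three nitrogens and two carbons, with no formal charge left on any atom. In that ring, N3 stands between C8 and C9, while N6 and N1 lie side by side. The 4-methoxyphenyl product, `COc1ccc(-c2nnc(OC)n2C)cc1`, shows this arrangement with its three substituents in place.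

What differs between the members sits directly on C9, the carbon that receives N3, and the members fall into two groups as drawn. In `C/[N:3]=[C:8](/[N-:6][N+:1]#[C:9]C(F)F)OC` and `CC[C:9]#[N+:1][N-:6]/[C:8](=[N:3]/C)OC` the atom bonded to C9 is a saturated carbon. It carries two fluorines and a hydrogen in the difluoromethyl member, and two hydrogens and a methyl group in the ethyl member. In `C/[N:3]=[C:8](/[N-:6][N+:1]#[C:9]c1ccc(C#N)cc1)OC`, `C/[N:3]=[C:8](/[N-:6][N+:1]#[C:9]c1ccc(OC)cc1)OC` and `C/[N:3]=[C:8](/[N-:6][N+:1]#[C:9]c1ccc(C(F)(F)F)cc1)OC` the atom bonded to C9 belongs to a benzene ring, and the substituent that tells these three apart stands para to that bond, on the opposite side of the ring from C9. That substituent is a cyano group, a methoxy group or a trifluoromethyl group. The 4-methoxyphenyl member thus holds two methoxy groups, one on C8 and one on the benzene ring. Fluorine appears in both groups: on the carbon next to C9 in the difluoromethyl member, and on the para substituent in the 4-(trifluoromethyl)phenyl member.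

Three questions stand open at this point. How high is the barrier to closing C9-N3? Where in the order of barriers do the two groups fall? And which other quantity changes from member to member alongside the barrier?

For the energies that come next, here the level is ωB97M-V/def2-TZVP//B3LYP-D3(BJ)/def2-SVP in the gas phase, energies are told in electronic energy and a barrier is measured from the minimum at the reactant end of the path, save where something else is named. The five closures line up in rising order of the barrier in electronic energy above the minimum at the reactant end of the path at ωB97M-V/def2-TZVP//B3LYP-D3(BJ)/def2-SVP in the gas phase: the ethyl member, 4.0 kcal/mol, and the 4-methoxyphenyl member, 4.5 kcal/mol, and the 4-(trifluoromethyl)phenyl member, 4.6 kcal/mol, and the difluoromethyl member, 4.8 kcal/mol, and the 4-cyanophenyl member, 4.9 kcal/mol, about the same. Across the series the calculation arrives at a range of 0.9 kcal/mol between the lowest and the highest value of the barrier in electronic energy above the minimum at the reactant end of the path at ωB97M-V/def2-TZVP//B3LYP-D3(BJ)/def2-SVP in the gas phase in the series. A second measure of that spread is a range of 1.0 kcal/mol between the lowest and the highest value of the barrier in electronic energy above the minimum at the reactant end of the path at B3LYP-D3(BJ)/def2-SVP in the gas phase in the series.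

Where on the path does the saddle point stand? Bond orders are Wiberg bond orders in the IAO basis and charges are IAO charges, at B3LYP-D3(BJ)/def2-SVP. On how far the closure has come at that point, the transition state is early in all five members.

The first quantity to set beside the barriers compares the two ends of each path: the open chain and the finished ring, the ring being the same in each member apart from the group on C9. Does the reaction energy change from member to member along with the barrier? For the whole closure the members stand in rising order of the reaction energy in electronic energy between the minima at the two ends of the path at ωB97M-V/def2-TZVP//B3LYP-D3(BJ)/def2-SVP in the gas phase: the difluoromethyl member, -63.3 kcal/mol; the 4-cyanophenyl member, -59.6 kcal/mol, and the 4-(trifluoromethyl)phenyl member, -59.4 kcal/mol, and the ethyl member, -58.9 kcal/mol, about the same; the 4-methoxyphenyl member, -57.6 kcal/mol.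

The next quantity sits on the atoms of the new bond themselves, taken one at a time. C9 carries the varied group directly. What charge does it hold at the saddle point in each member? The computed structures arrange the members in rising order of the charge on C9 at the transition state: the difluoromethyl member, 0.05 e; the ethyl member, 0.14 e, and the 4-(trifluoromethyl)phenyl member, 0.15 e, and the 4-cyanophenyl member, 0.15 e, and the 4-methoxyphenyl member, 0.16 e, about the same.

There remains the nitrogen of the new bond, whose own neighbours, C8 and the methyl carbon, are drawn alike in all five members. What charge does it hold once C9 is the only thing that differs? The partner of C9 in the forming bond shows N3 with a charge of -0.36 e at the transition state of the difluoromethyl member, N3 with a charge of -0.38 e at the transition state of the 4-cyanophenyl member and N3 with a charge of -0.40 e at the transition state of the ethyl member. Beside these stand N3 with a charge of -0.40 e at the transition state of the 4-methoxyphenyl member and N3 with a charge of -0.39 e at the transition state of the 4-(trifluoromethyl)phenyl member.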